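I start with what the drawing gives me. One molecule is `Br[C:8]#[N+:5][O-:9]`: three atoms in a row, C8, N5 and O9, with bromine on C8 and the formal negative charge on O9. The other is `CC(C)(C)/[CH:1]=[CH:2]/[N+](=O)[O-]`: a double bond C1-C2, a tert-butyl group on C1, a nitro group on C2.

Both ends of the three-atom unit must bond to the two alkene carbons, and a five-membered ring results. There are two ways to lay one molecule on the other. On the nitro-bearing carbon at carbon path, C8-C2 forms and O9-C1 forms, giving `CC(C)(C)[C@H:1]1[O:9][N:5]=[C:8](Br)[C@@H:2]1[N+](=O)[O-]`. On the nitro-bearing carbon at oxygen path, C8-C1 forms and O9-C2 forms, giving `CC(C)(C)[C@@H:1]1[C:8](Br)=[N:5][O:9][C@H:2]1[N+](=O)[O-]`. That is my fork.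

What would one say from the structures alone? The forecaster reasoned that the nitro group polarizes the alkene and leaves C1 as the site with the large empty-orbital coefficient. It reasoned that O9 is the electron-rich end of the dipole and should pair best with C1. The forecaster thought that this pairing would put C8 on the nitro-bearing carbon. It reasoned that the slim oxygen end should also approach the tert-butyl-bearing carbon more readily than the bromine-bearing end. The forecaster argued that both arguments point one way, and it expected that the nitro-bearing carbon at carbon path would have the lower barrier by a clear margin.

I need a convention now: energies are given in electronic energy at ωB97M-V/def2-TZVP//B3LYP-D3(BJ)/def2-SVP in the gas phase, unless something else is named, and a barrier is counted from the separated molecules. On the ordering of the two barriers, the blind forecast that the nitro-bearing carbon at carbon path would have the lower barrier holds: the barrier in electronic energy above the separated molecules at ωB97M-V/def2-TZVP//B3LYP-D3(BJ)/def2-SVP in the gas phase on the nitro-bearing carbon at oxygen path, 11.6 kcal/mol, is higher than that on the nitro-bearing carbon at carbon path, 8.8 kcal/mol. As for the size of the difference, the blind forecast of 4.0 kcal/mol for the gap by which the nitro-bearing carbon at carbon path would lie below the other, both barriers taken in electronic energy above the separated molecules at ωB97M-V/def2-TZVP//B3LYP-D3(BJ)/def2-SVP in the gas phase, came out 1.2 kcal/mol too large, which counts as a hit.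

I put the verdict down plainly. The barrier in electronic energy above the separated molecules at ωB97M-V/def2-TZVP//B3LYP-D3(BJ)/def2-SVP in the gas phase of the nitro-bearing carbon at oxygen path lies 2.8 kcal/mol above that of the nitro-bearing carbon at carbon path. The nitro-bearing carbon at carbon path is favoured over the nitro-bearing carbon at oxygen path, of the paths computed.

Now I ask what sets the two saddle points apart. In each, the reacting atoms form a ring of five atoms. I take the distances of the forming bonds. The optimised structure has 2.27 Å for C8-C2 and 2.30 Å for O9-C1 at the transition state of the nitro-bearing carbon at carbon path. Its rival shows 2.21 Å for C8-C1 and 2.31 Å for O9-C2 at the transition state of the nitro-bearing carbon at oxygen path.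

How far have these bonds come? One note on the yardstick: the bond orders are of Wiberg's kind, in the IAO basis, at B3LYP-D3(BJ)/def2-SVP. Then the position: the transition state is early in both paths. Side by side, the mean share of their change in bond order that the two forming bonds have made at the transition state of the nitro-bearing carbon at carbon path, 25%, and that at the transition state of the nitro-bearing carbon at oxygen path, 26%, are about the same.

Next question: how evenly do the two new bonds share that progress? On the one path, C8-C2 and O9-C1 are about equally far along at the transition state of the nitro-bearing carbon at carbon path. Across the two paths, the synchronicity at the transition state of the nitro-bearing carbon at oxygen path, 0.79, is smaller than that at the transition state of the nitro-bearing carbon at carbon path, 0.99.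

Do the products differ in energy? In the calculation, the reaction energy in electronic energy between the separate, relaxed molecules of the two sides at ωB97M-V/def2-TZVP//B3LYP-D3(BJ)/def2-SVP in the gas phase on the nitro-bearing carbon at carbon path, -55.5 kcal/mol, and that on the nitro-bearing carbon at oxygen path, -55.8 kcal/mol, are about the same.

I end with the geometry's own level, where the barrier in electronic energy above the separated molecules at B3LYP-D3(BJ)/def2-SVP in the gas phase on the nitro-bearing carbon at oxygen path, 6.4 kcal/mol, is higher than that on the nitro-bearing carbon at carbon path, 4.0 kcal/mol.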